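`O=C(c1ccc(-[c:3]2[n:1][s:8][c:6](=O)[o:4]2)o1)C(F)(F)F`

The bonds in play are C3-O4, S8-C6, C3-N1 and C6-O4, and this is the reaction they belong to: `O=C(c1ccc(-[c:3]2[n:1][s:8][c:6](=O)[o:4]2)o1)C(F)(F)F>>O=C(c1ccc([C:3]#[N+:1][S-:8])o1)C(F)(F)F.O=[C:6]=[O:4]`. The step drawn here, read from left to right, is a loss of carbon dioxide from a 1,3,4-oxathiazol-2-one to a nitrile sulfide.

Take the left-hand structure the way you would read it before planning a reaction. The five-membered heterocycle runs C3, N1, S8, C6, O4 and back to C3. C6 sits between S8 and O4 and carries a carbonyl oxygen outside the ring, unlabelled in the drawing. C3 sits between N1 and O4 and carries the one substituent on the heterocycle: a furan ring, joined through one of the two carbons beside the furan oxygen. The other carbon beside the furan oxygen carries a trifluoroacetyl group, a ketone carbonyl with a trifluoromethyl group on it. N1 and S8 carry no substituent at all, and C6 carries no carbon group. The furan and the ketone take no part in the bond changes drawn.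

Two bonds break: C3-O4 and S8-C6. No new bond forms between atoms that started apart. The two breaks cut the heterocycle in two places and divide it into two fragments. One fragment holds C6, O4 and the carbonyl oxygen, and this is carbon dioxide: C6-O4 rises to a double bond, and C6 ends up with a double bond to each oxygen. The other fragment holds C3, N1 and S8, with the furan still on C3. In the product C3-N1 is drawn as a triple bond, N1 bears a formal positive charge and S8 a formal negative charge. N1 and S8 stay bonded, and S8 is now the open end of a chain that runs from the furan through C3 and N1. One molecule goes in, and two molecules come out.

How far a bond has come means the share that it has made of its change in Wiberg bond order between the path's two ends; energies are electronic, at B3LYP-D3(BJ)/def2-SVP, in the gas phase, counted from the minimum at the reactant end of the path. 36.0 kcal/mol up to the saddle point, +7.2 kcal/mol from end to end of the path. The saddle point in numbers: C3-O4 2.00 Å (bond order 0.29) and S8-C6 2.26 Å (bond order 0.48). There the two breaking bonds have come 63% of their way on the mean; in its class, 210 steps computed alike, the median is 62% and eight of ten lie between 61% and 63%: this step lies at the upper edge of that span, within a point of its end. Up to a reaction energy of +8.4 kcal/mol, their median, these steps make up the less uphill half, with saddle points at a median of 62%; the other half at 62%: within a point of each other: in this class the two halves do not part; this step is of the less uphill half. Over 159 classes computed alike the classes' saddle points lie at a median of 26% in the most downhill third of the classes, by their median reaction energies (-108.0 kcal/mol to -34.6 kcal/mol), of 39% in the middle third and of 51% in the third at the uphill end (-9.5 kcal/mol to +38.3 kcal/mol); this step's class, at +8.4 kcal/mol, stands in the last third; for related steps textbooks know this direction, the more downhill the earlier the saddle point, as the Hammond postulate. Of every 100 steps of this step's class 100 have the bond in C3-O4's place further along at the saddle point, 0 the one in S8-C6's place, and in 0 the two are level or no call can be made; in this step C3-O4 is the further along. On a next step of this step's class allow for one point to either side of the class's median: eight of ten or more of its steps lie within that. With the geometries unchanged, a better level, ωB97M-V/def2-TZVP, gives this step a barrier of 45.3 kcal/mol and a reaction energy of +18.4 kcal/mol. At ωB97M-V/def2-TZVP the median reaction energy for this step's class would be about +17 kcal/mol in place of +8.4 kcal/mol.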